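`C/[N+:3]([O-:8])=[CH:9]/c1cccc(Cl)c1.C1[CH:6]=[CH:7]1`

Begin with the ring of five reacting atoms at the saddle point of this step: C9, N3 and O8 come from one molecule, C6 and C7 from the other. Which molecules are those? You can read them off the reaction as drawn: `C/[N+:3]([O-:8])=[CH:9]/c1cccc(Cl)c1.C1[CH:6]=[CH:7]1>>C[N:3]1[O:8][C@@H:7]2C[C@@H:6]2[C@@H:9]1c1cccc(Cl)c1`. As drawn, from left to right, this step is a 1,3-dipolar cycloaddition of a nitrone to an alkene.

Take the nitrone first, `C/[N+:3]([O-:8])=[CH:9]/c1cccc(Cl)c1`. Its three reacting atoms stand in a row, with O8 on N3 and N3 on C9. N3 bears the formal positive charge and a methyl group, O8 bears the formal negative charge, and a double bond joins N3 to C9. What sits on C9? One hydrogen and a phenyl ring, and that ring has a chlorine meta to the ring carbon attached to C9. O8 carries nothing beyond its bond to N3.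

Now the alkene, `C1[CH:6]=[CH:7]1`. This is cyclopropene: a ring of three carbons, made up of C6, C7 and an unlabelled methylene carbon, with the double bond between C6 and C7. Each of C6 and C7 bears one hydrogen, and each is joined to that methylene carbon.

So what changes between these atoms? Two bonds form, C9-C6 and O8-C7: the carbon end of the nitrone goes to C6, and its oxygen end goes to C7. C9-N3 drops to a single bond, and C6-C7 drops to a single bond. Does any bond break outright? No: every pair of atoms bonded in the reactants is still bonded in the product.

Read that product now, `C[N:3]1[O:8][C@@H:7]2C[C@@H:6]2[C@@H:9]1c1cccc(Cl)c1`. N3, O8, C7, C6 and C9 close a ring of five atoms, and the formal charges on N3 and O8 are gone. N3 still holds its methyl group, and C9 still holds its hydrogen and its chlorophenyl ring. The ring of three carbons stays, sharing the C6-C7 bond with the new ring, so you have a bicyclic product. C6, C7 and C9 each carry one hydrogen and are drawn as stereocentres. The transition state of this step is exo. How far along its path does that saddle point lie?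

Counted from the complex of the two partners, the energies are electronic, at B3LYP-D3(BJ)/def2-SVP in the gas phase; how far a bond has come is measured by the share made of its change in Wiberg bond order from end to end of the path. The barrier comes to 11.1 kcal/mol, the reaction energy to -41.1 kcal/mol. At the saddle point C9-C6 measures 2.35 Å (bond order 0.27) and O8-C7 measures 2.14 Å (bond order 0.30). 29%: so far, on the mean, the two forming bonds have come at the saddle point; over 415 steps of the class, computed alike, the median is 39%, and the middle eight tenths run from 30% to 42%: this step lies at the lower edge of that span, within a point of its end. Up to a reaction energy of -20.9 kcal/mol, their median, these steps make up the more downhill half, with saddle points at a median of 37%; the other half at 41%: in this class the bonds have come less far at the saddle points of the more downhill steps; this step is of the more downhill half. From class to class: of the 87 classes computed alike, the third whose median reaction energies are the most downhill (-107.9 kcal/mol to -31.5 kcal/mol) has its classes' saddle points at a median of 27%, the middle third 39%, the third at the uphill end (-9.5 kcal/mol to +39.7 kcal/mol) 51%; this step's class, at -20.9 kcal/mol, is of the middle third; for related steps textbooks know this direction, the more downhill the earlier the saddle point, as the Hammond postulate. Eight of ten or more of the steps of this step's class keep within 9 points of its median; allow for as much on a next step of the class; less far the more downhill that next step is.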